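`C[CH:8]=[CH2:7].FC(F)(F)[C:6](=[O:4])[O:9][OH:1]`

Let us start with the bonds. C7-O1 forms and C8-O1 forms, and the two carbons of the alkene `[CH2:7]=[CH:8]C` end up with O1 in the three-membered ring of `C[C@@H:8]1[CH2:7][O:1]1`. O1 comes from the peracid `[O:4]=[C:6]([O:9][OH:1])C(F)(F)F`, where it carries H1 and is tied to O9. O1-O9 breaks and O1-H1 breaks, while H1-O4 forms, which puts the hydrogen on what was drawn as the carbonyl oxygen. C7-C8 drops to a single bond, as does C6-O4, while C6-O9 rises to a double bond. What leaves is the acid `O=C(O)C(F)(F)F`. With all labels in place the step reads `C[CH:8]=[CH2:7].FC(F)(F)[C:6](=[O:4])[O:9][OH:1]>>C[C@@H:8]1[CH2:7][O:1]1.FC(F)(F)[C:6]([OH:4])=[O:9]`.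

We have one set of geometries to work with: the saddle point and the minima on both sides were optimised at B3LYP-D3(BJ)/def2-SVP in the gas phase, and every other level is a single point on those structures. For the bookkeeping, energies are given in electronic energy at B3LYP-D3(BJ)/def2-SVP in the gas phase, unless something else is named, and a barrier is counted from the separated molecules.

What do we want to know? How high is the barrier at the geometry's own level, and what does each of the other levels do to that number?

We take the shifts one by one, keeping the name of the starting level and changing the basis set to begin with: going from B3LYP-D3(BJ)/def2-SVP to B3LYP-D3(BJ)/6-31G(d)//B3LYP-D3(BJ)/def2-SVP, in electronic energy in the gas phase, lowers the barrier, counted from the separated molecules, by 2.2 kcal/mol. We stay with that basis set and change the other part of the name: going from B3LYP-D3(BJ)/def2-SVP to M06-2X/6-31G(d)//B3LYP-D3(BJ)/def2-SVP, in electronic energy in the gas phase, raises the barrier, counted from the separated molecules, by 11.8 kcal/mol. Now back to the basis set of the geometry: going from B3LYP-D3(BJ)/def2-SVP to PBE0-D3(BJ)/def2-SVP//B3LYP-D3(BJ)/def2-SVP, in electronic energy in the gas phase, raises the barrier, counted from the separated molecules, by 3.6 kcal/mol. With the triple-zeta set under the same name, going from B3LYP-D3(BJ)/def2-SVP to PBE0-D3(BJ)/def2-TZVP//B3LYP-D3(BJ)/def2-SVP, in electronic energy in the gas phase, raises the barrier, counted from the separated molecules, by 4.1 kcal/mol. And for the remaining level, going from B3LYP-D3(BJ)/def2-SVP to ωB97M-V/def2-TZVP//B3LYP-D3(BJ)/def2-SVP, in electronic energy in the gas phase, raises the barrier, counted from the separated molecules, by 10.1 kcal/mol.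

Now we write the barriers themselves on the board, in the same order of levels: on the geometries optimised at B3LYP-D3(BJ)/def2-SVP, the saddle point's and those of the minima on both sides, the barrier in electronic energy above the separated molecules in the gas phase comes to 7.3 kcal/mol at B3LYP-D3(BJ)/def2-SVP, 5.1 kcal/mol at B3LYP-D3(BJ)/6-31G(d), 19.1 kcal/mol at M06-2X/6-31G(d), 10.9 kcal/mol at PBE0-D3(BJ)/def2-SVP, 11.4 kcal/mol at PBE0-D3(BJ)/def2-TZVP and 17.4 kcal/mol at ωB97M-V/def2-TZVP.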